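How can one saddle point have several barriers, and which of them is "the barrier"?

Let us begin with the drawing, since every number belongs to these structures: `Cc1cccc[n:5]1.C1CC[CH:3]([Br:9])C1>>Cc1cccc[n+:5]1[CH:3]1CCCC1.[Br-:9]`. The first partner is a six-membered ring holding one nitrogen atom. A methyl group stands on the ring carbon next to N5. The second partner is a five-membered carbon ring carrying one bromine atom. Br9 stands on C3, and C3 also carries one hydrogen and two ring carbons. On the right of the arrow, N5-C3 is a new bond and C3-Br9 is lost. N5 now carries a formal positive charge, and Br9 appears as a bromide anion.

The step drawn here, read from left to right, is a Menshutkin-type alkylation of an azine at nitrogen by an alkyl halide.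

Now to your question. Between the two sides stands one saddle point. How high is the climb to it under one stated convention? How far does that number move when the level of theory changes on the same geometries? And how far does it move when the medium changes?

A barrier becomes a number only once its convention is named, so let us fix ours: barriers are counted from the complex of the two partners; unless something else is named they are given in electronic energy, in a conductor-like polarizable continuum model of acetonitrile, at ωB97M-V/def2-TZVP//B3LYP-D3(BJ)/ma-def2-SVP (with p functions on hydrogen); the geometries were optimised in that medium too. For this step, the calculation arrives at a barrier of 20.7 kcal/mol in electronic energy above the complex of the two partners at ωB97M-V/def2-TZVP//B3LYP-D3(BJ)/ma-def2-SVP (with p functions on hydrogen) in a conductor-like polarizable continuum model of acetonitrile.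

Next, change the level alone and keep the structures as they are. On the geometries optimised at B3LYP-D3(BJ)/ma-def2-SVP (with p functions on hydrogen), the saddle point's and those of the minima on both sides, the barrier in electronic energy above the complex of the two partners in a conductor-like polarizable continuum model of acetonitrile comes to 15.7 kcal/mol at B3LYP-D3(BJ)/ma-def2-SVP (with p functions on hydrogen), 20.8 kcal/mol at M06-2X/def2-TZVP, 20.0 kcal/mol at PBE0-D3(BJ)/def2-TZVP and 20.7 kcal/mol at ωB97M-V/def2-TZVP. Each of those barriers belongs to the level named beside it, so always quote the two together.

The medium comes last, and here too the geometries stay as they are. Going from the gas phase to a conductor-like polarizable continuum model of dichloromethane at B3LYP-D3(BJ)/ma-def2-SVP (with p functions on hydrogen), both on the geometries optimised in a conductor-like polarizable continuum model of acetonitrile, in electronic energy, lowers the barrier, counted from the complex of the two partners, by 7.8 kcal/mol. For a second medium, going from the gas phase to a conductor-like polarizable continuum model of acetonitrile at B3LYP-D3(BJ)/ma-def2-SVP (with p functions on hydrogen), both on the geometries optimised in a conductor-like polarizable continuum model of acetonitrile, in electronic energy, lowers the barrier, counted from the complex of the two partners, by 8.9 kcal/mol. For a third, going from the gas phase to a conductor-like polarizable continuum model of water at B3LYP-D3(BJ)/ma-def2-SVP (with p functions on hydrogen), both on the geometries optimised in a conductor-like polarizable continuum model of acetonitrile, in electronic energy, lowers the barrier, counted from the complex of the two partners, by 9.1 kcal/mol.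

Where, then, does the step lead, once the new bond stands and the bromide has gone? The path has a reaction energy in electronic energy between the minima at the two ends of the path at ωB97M-V/def2-TZVP//B3LYP-D3(BJ)/ma-def2-SVP (with p functions on hydrogen) in a conductor-like polarizable continuum model of acetonitrile that comes to -18.2 kcal/mol. The calculation also gives a reaction energy in electronic energy between the minima at the two ends of the path at B3LYP-D3(BJ)/ma-def2-SVP (with p functions on hydrogen) in a conductor-like polarizable continuum model of acetonitrile that comes to -21.4 kcal/mol.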